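`COC[C:4]1([C:3](=O)[N:1]=[N+:8]=[N-:6])CC1>>COC[C:4]1([N:1]=[C:3]=O)CC1.[N:8]#[N:6]`

`COc1ccccc1[C:4]1([C:3](=O)[N:1]=[N+:8]=[N-:6])CC1>>COc1ccccc1[C:4]1([N:1]=[C:3]=O)CC1.[N:8]#[N:6]`

Each of the two reactions drawn here, read from left to right, is a Curtius rearrangement.

The one change between the two starting molecules sits on C4: the methoxymethyl member carries a methoxymethyl group there, and the 2-methoxyphenyl member carries a 2-methoxyphenyl group. In the methoxymethyl member, a methylene carbon is attached to C4, and that methylene holds the oxygen of a methyl ether. In the 2-methoxyphenyl member, a benzene ring is attached to C4 through one ring carbon, and the neighbouring ring carbon holds a methoxy group.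

Everything else in the two drawings is identical. Each molecule is built on a three-membered carbon ring. C4 is one corner of that ring, and the other two corners are methylene carbons. Each molecule is also an acyl azide: C4 holds the carbonyl carbon C3, and C3 carries the azide chain of N1, N8 and N6.

Both members change in the same way. C4-C3 breaks, C4-N1 forms, and N1-N8 breaks. C3-N1 rises to a double bond, and N8-N6 rises to a triple bond. C4 thus gains one bond and loses another, and the changed group stands directly on this reacting atom. The products are an isocyanate, with N1 bound to C4 and C3 lying between N1 and the oxygen, and molecular nitrogen, made up of N8 and N6.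

The zero of both barriers is the reactant at its lowest located minimum; no structure is optimised anew for either level: the geometries are those of B3LYP-D3(BJ)/def2-SVP; electronic energy and the gas phase apply to every barrier here; which barrier is the lower is said only for gaps over 1.0 kcal/mol.

At B3LYP-D3(BJ)/def2-SVP the barrier is 41.2 kcal/mol for the methoxymethyl member and 39.9 kcal/mol for the 2-methoxyphenyl member; the gap is 1.3 kcal/mol, and the lower barrier is the 2-methoxyphenyl member's.

At B3LYP-D3(BJ)/def2-TZVP the calculation gives 34.8 kcal/mol for the methoxymethyl member and 34.2 kcal/mol for the 2-methoxyphenyl member; the gap, 0.6 kcal/mol, is too close to call.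

The barriers move by -6.4 kcal/mol for the methoxymethyl member and by -5.7 kcal/mol for the 2-methoxyphenyl member between B3LYP-D3(BJ)/def2-SVP and B3LYP-D3(BJ)/def2-TZVP; with its sign, as the 2-methoxyphenyl member's barrier less the methoxymethyl member's, the gap reads -1.3 kcal/mol and then -0.6 kcal/mol: a move of 0.7 kcal/mol.

Over 297 counted pairs, made of 203 reactions of this class, by size, the median move is 5.7 kcal/mol for a barrier and 0.2 kcal/mol for a gap, and eight gaps of ten move by 0.6 kcal/mol or less; 146 of the pairs have a gap that is called at B3LYP-D3(BJ)/def2-SVP: at B3LYP-D3(BJ)/def2-TZVP the order is kept in 129 of these, turned round in none and too close to call in 17; this pair is one of those counted.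

When a further pair of the class is taken up, the gap at B3LYP-D3(BJ)/def2-TZVP is usually found within 0.6 kcal/mol of the gap at B3LYP-D3(BJ)/def2-SVP; against a gap's 0.2 kcal/mol, a barrier's own median move is 5.7 kcal/mol: twice as much or more; how true either level is lies outside these numbers.

With 0.7 kcal/mol, the move of this pair's gap lies beyond the allowance of 0.6 kcal/mol; the 2-methoxyphenyl member has the lower barrier at B3LYP-D3(BJ)/def2-SVP; at B3LYP-D3(BJ)/def2-TZVP the two are too close to call.

How often such an estimate holds was counted on some computed cases of the class; for further cases it may hold less often.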